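In the reaction as drawn, `COC(=O)[C:6](/[CH:9]=[N:7]/c1cccnc1)=[N+:5]=[N-:3]>>COC(=O)[c:6]1[cH:9][n:7](-c2cccnc2)[n:3][n:5]1`, one carbon, C6, carries both the ester group and the diazo unit, and its third neighbour is the imine carbon C9.

The step drawn here, read from left to right, is a ring closure of an alpha-diazoimine to a 1,2,3-triazole.

The ester group is a methyl ester, attached to C6 through its carbonyl carbon. C6 is double-bonded to N5, which carries the formal positive charge. N5 is double-bonded to N3, which carries the formal negative charge and has no other neighbour. C9 carries one hydrogen and is double-bonded to N7, the imine nitrogen. The substituent on N7 is a pyridine ring, attached through the carbon meta to the ring nitrogen. In the reactant the atoms N3, N5, C6, C9 and N7 make up a chain of five atoms, with N3 and N7 at its two ends.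

One bond forms, N7-N3, and it closes a five-membered ring of three nitrogens and two carbons. N7-C9 and C6-N5 drop to single bonds, and C9-C6 gains double-bond character. As drawn, the product carries no formal charge on any atom. N7 has three neighbours there: N3, C9 and the pyridine carbon. N3 has two, N5 and N7.

A solvent model enters by single points alone, on the geometries optimised in the gas phase; a barrier is counted from the reactant at its lowest located minimum; the barriers told here are electronic energies, all at B3LYP-D3(BJ)/def2-SVP.

For this step the calculation gives a barrier of 7.8 kcal/mol in a conductor-like polarizable continuum model of acetonitrile and of 7.1 kcal/mol in the SMD (solvation model based on density) continuum model of acetonitrile: a change of -0.7 kcal/mol.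

Taking the 92 counted steps of the class together, the same change of model shifts the barrier by -0.6 kcal/mol in the median, and by -0.7 kcal/mol to -0.4 kcal/mol in eight of ten; this step, itself counted, lies at the lower edge of that span.

Where a further step of this class comes in, the estimate of the barrier in the SMD model of acetonitrile is the value in the conductor-like model of acetonitrile less 0.6 kcal/mol; the margin that goes with the estimate is 0.2 kcal/mol, the span's greatest distance from the median; such a margin leaves each model's own error aside.

For the step at hand, 7.8 kcal/mol less 0.6 kcal/mol gives 7.2 kcal/mol; the calculation in the SMD model of acetonitrile gives 7.1 kcal/mol, a distance of 0.1 kcal/mol, inside the margin; with nothing taken off the gap would be 0.7 kcal/mol.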